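Both partners carry their substituents directly on the reacting atoms. In the diene `C=C/C=C/F`, with labels `F/[CH:6]=[CH:4]/[CH:5]=[CH2:8]`, the fluorine stands on C6, one terminus of the two conjugated double bonds, while the other terminus, C8, is a plain methylene end. In the dienophile `COC(=O)[C:7](CO)=[CH2:9]`, C7 bears both the ester group and the hydroxymethyl group, and C9 is a methylene end.

Two pairings of these termini can be drawn. In the ortho pairing C6 joins C7 and C8 joins C9, and the six-membered ring of the product then holds the carbon with the fluorine right next to the carbon with the ester group. In the meta pairing C8 joins C7 and C6 joins C9, and the methylene carbon C9 lies between those two substituted carbons. The remaining changes are shared: C5-C4 rises to a double bond, while C8-C5, C4-C6 and C7-C9 drop to single bonds. Each pairing comes in an endo and an exo form, four rival paths in all. The exo ortho path leads to `COC(=O)[C@@]1(CO)CCC=C[C@@H]1F`, the exo meta path to `COC(=O)[C@]1(CO)CC=C[C@@H](F)C1`, the endo ortho path to `COC(=O)[C@]1(CO)CCC=C[C@@H]1F` and the endo meta path to `COC(=O)[C@]1(CO)CC=C[C@H](F)C1`. In each of them the reacting atoms form a ring of six atoms at the transition state, with the diene s-cis.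

By bond order is meant the Wiberg bond order in the IAO basis, at B3LYP-D3(BJ)/def2-SVP. With that measure in hand, the open questions can be put. Which of the two new bonds has come further at each transition state? How high is each barrier? Does either pairing, or either of the endo and exo forms, stand apart from its rival?

Take the exo ortho path, where C8-C9 and C6-C7 are the new bonds. C8-C9 stands at 43% of its change in bond order at the transition state of the exo ortho path, and C6-C7 stands at 23% of its change in bond order. The same optimised structure has a synchronicity of 0.71 at the transition state of the exo ortho path. The exo meta path joins the atoms the other way, with C8-C7 and C6-C9 as the new bonds. C8-C7 stands at 25% of its change in bond order at the transition state of the exo meta path, and C6-C9 stands at 40% of its change in bond order. Its optimised structure has a synchronicity of 0.77 at the transition state of the exo meta path. The endo ortho path returns to C8-C9 and C6-C7 as the new bonds. C8-C9 stands at 48% of its change in bond order at the transition state of the endo ortho path, and C6-C7 stands at 21% of its change in bond order. For this saddle point the calculation reports a synchronicity of 0.61 at the transition state of the endo ortho path. The endo meta path makes C8-C7 and C6-C9 once again. C8-C7 stands at 26% of its change in bond order at the transition state of the endo meta path, and C6-C9 stands at 43% of its change in bond order. Here the computed structure shows a synchronicity of 0.75 at the transition state of the endo meta path.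

What remains is the height of each structure, and for these heights barriers are counted from the separated molecules; unless something else is named they are given in electronic energy, in the gas phase, at ωB97M-V/def2-TZVP//B3LYP-D3(BJ)/def2-SVP. The exo ortho structure comes with a barrier on the exo ortho path of 17.0 kcal/mol in electronic energy above the separated molecules at ωB97M-V/def2-TZVP//B3LYP-D3(BJ)/def2-SVP in the gas phase. The exo meta structure comes with a barrier on the exo meta path of 17.9 kcal/mol in electronic energy above the separated molecules at ωB97M-V/def2-TZVP//B3LYP-D3(BJ)/def2-SVP in the gas phase. Next stands a barrier on the endo ortho path of 17.0 kcal/mol in electronic energy above the separated molecules at ωB97M-V/def2-TZVP//B3LYP-D3(BJ)/def2-SVP in the gas phase. The endo meta structure has a barrier on the endo meta path of 18.3 kcal/mol in electronic energy above the separated molecules at ωB97M-V/def2-TZVP//B3LYP-D3(BJ)/def2-SVP in the gas phase. The four span a range of 1.3 kcal/mol between the lowest and the highest value of the barrier in electronic energy above the separated molecules at ωB97M-V/def2-TZVP//B3LYP-D3(BJ)/def2-SVP in the gas phase in the series.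

The two ortho paths share their pairing and differ as exo and endo. The barrier in electronic energy above the separated molecules at ωB97M-V/def2-TZVP//B3LYP-D3(BJ)/def2-SVP in the gas phase of the exo ortho path and that of the endo ortho path lie 0.0 kcal/mol apart, which counts as about the same, and the exo ortho path and the endo ortho path lie too close to name a winner.

How do the two pairings compare within the endo form? The barrier in electronic energy above the separated molecules at ωB97M-V/def2-TZVP//B3LYP-D3(BJ)/def2-SVP in the gas phase on the endo meta path, 18.3 kcal/mol, is higher than that on the endo ortho path, 17.0 kcal/mol. And within the exo form? The barrier in electronic energy above the separated molecules at ωB97M-V/def2-TZVP//B3LYP-D3(BJ)/def2-SVP in the gas phase on the exo meta path, 17.9 kcal/mol, and that on the exo ortho path, 17.0 kcal/mol, are about the same. What of the two meta paths, endo against exo? The barrier in electronic energy above the separated molecules at ωB97M-V/def2-TZVP//B3LYP-D3(BJ)/def2-SVP in the gas phase on the endo meta path, 18.3 kcal/mol, and that on the exo meta path, 17.9 kcal/mol, are about the same.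

Which new bond has come further in each structure? For the ortho pairing, C8-C9 is further along than C6-C7 at the transition state of the exo ortho path, and at the transition state of the endo ortho path, C6-C7 is less advanced than C8-C9. For the meta pairing, C6-C9 is further along than C8-C7 at the transition state of the exo meta path, and C6-C9 is further along than C8-C7 at the transition state of the endo meta path. Where do the four transition states stand on their paths? The transition state is early in all four paths.

What reaction energy does each path have? In rising order of the reaction energy in electronic energy between the separate, relaxed molecules of the two sides at ωB97M-V/def2-TZVP//B3LYP-D3(BJ)/def2-SVP in the gas phase: the endo meta path, -48.2 kcal/mol, and the exo ortho path, -48.2 kcal/mol, about the same; the exo meta path, -47.1 kcal/mol, and the endo ortho path, -46.2 kcal/mol, about the same.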